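Look at `[H]/N=[C:6](/C)[NH2:11]` and `N/[N:7]=[CH:9]\N`, and then at `C[n:8]1[nH][c:2](=O)[c:3](=O)[n:12][cH:4]1`. Those are your starting structures, two molecules for the first reaction and one molecule for the second reaction.

Take the pair of the first reaction. The molecule `[H]/N=[C:6](/C)[NH2:11]` is an amidine. Its carbon C6 carries a methyl group, a double bond to an imine nitrogen that holds one hydrogen, and a single bond to the amino nitrogen N11. Its partner `N/[N:7]=[CH:9]\N` is built around a carbon-nitrogen double bond too. C9 holds one hydrogen and an amino group. N7, at the other end of the double bond, holds an amino group of its own, and a nitrogen-nitrogen single bond is there from the start. You see two open chains and no ring anywhere.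

What comes out? The product is `[H]/N=[C:6](/C)[C@@H:9](N)[N:7](N)[NH2:11]`, one open chain. Follow the labels. C6-C9 forms, and the amidine carbon is now joined to the carbon of its partner. N11-N7 forms, and N7 ends up with two amino groups on it. C6-N11 breaks: the amino group that sat on C6 has moved to N7. C9-N7 drops to a single bond. C6 keeps its methyl group and its imine double bond. C9 now has four different neighbours, namely its hydrogen, its amino group, C6 and N7, and it is drawn as a stereocentre. Two bonds form and one breaks. At the saddle point the reacting atoms C6, C9, N7 and N11 form a ring of four atoms.

Now the second reaction. Its starting molecule `C[n:8]1[nH][c:2](=O)[c:3](=O)[n:12][cH:4]1` is a six-membered ring. Go round it with me: N8 with a methyl group, a nitrogen with one hydrogen, C2 with a carbonyl oxygen, C3 with a carbonyl oxygen, N12, and C4 with one hydrogen, which closes back to N8. The two carbonyl carbons are direct neighbours in the ring. The product is `C[N:8]1N[C:2](=O)[CH:4]1[N:12]=[C:3]=O`. C2-C4 forms, and C2-C3 breaks. The ring that remains has four members: N8, the nitrogen with its hydrogen, C2 and C4. N12 and C3, with the oxygen on C3, stand outside it now. They hang from C4 as an isocyanate group, nitrogen doubly bonded to carbon and carbon doubly bonded to oxygen. One bond forms and one breaks. At the saddle point four of the five labelled atoms form a ring, and a bond that changes only in its computed order lies outside it.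

Where are the two alike? Each makes a new carbon-carbon bond, each cuts a bond at a carbon that bears a double bond to a heteroatom, and each passes through a four-atom ring at its saddle point. Every hydrogen stays on the atom that held it at the start. Where they part is plain from the drawings as well. The first reaction also makes a nitrogen-nitrogen bond, and the second reaction makes none. The first reaction has no oxygen in it, while the second reaction has two carbonyl groups and ends with an isocyanate. The first reaction turns two chains into one chain, and the second reaction turns a six-membered ring into a four-membered ring with a side group. Counting the molecules that go in, you find that the first reaction starts from two molecules, the second reaction from one; in neither is a hydrogen among the atoms whose bonds form or break.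

All barriers here stand at ωB97M-V/def2-TZVP on geometries from B3LYP-D3(BJ)/def2-SVP in the gas phase; the first reaction's barriers are counted from the separated molecules, the second's from the minimum at the reactant end of the path. Zero-point and thermal terms come from a frequency calculation at B3LYP-D3(BJ)/def2-SVP, at 298.15 K. The barrier of the first reaction, kind by kind, in kcal/mol: 76.5 (electronic energy), 76.8 (with zero-point energy), 75.6 (enthalpy), 90.0 (free energy, harmonic, 1 atm), 88.4 (free energy, low modes after Grimme, 1 M). From electronic energy to free energy, the second reaction's barrier in kcal/mol reads 76.0 (electronic energy), 73.3 (zero-point energy added), 73.3 (enthalpy), 73.6 (free energy, harmonic, 1 atm), 73.4 (free energy, low modes after Grimme, 1 M).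

Keep the count of molecules in view. From 1 atm to 1 M: the first reaction's free-energy barrier, in which two molecules become one saddle point, falls by 1.9 kcal/mol at 298.15 K (RT ln 24.46); the second reaction's, in which one species goes in, stays as it is. The low modes' treatment after Grimme moves the first reaction's barrier by +0.3 and the second's by -0.2 kcal/mol in the last step, apart from the standard state.

For the pair that joins and the ring that rearranges, adding zero-point energy moves the second reaction's barrier by -2.7 and the first reaction's by +0.3 kcal/mol: the second reaction's step is the lower by 3.0 kcal/mol. Two molecules meet in one case and a single ring rearranges in the other; going from enthalpy to free energy (harmonic, 1 atm) moves the first reaction's barrier by +14.4 and the second reaction's by +0.3 kcal/mol: the first reaction's step is the higher by 14.1 kcal/mol. Amidine and partner are one structure at their saddle point; the first reaction: translation +10.7, rotation +5.9, vibrations -2.2 kcal/mol: together the step of +14.4 kcal/mol from enthalpy to free energy (harmonic, 1 atm). For the six-membered ring, still one structure at its saddle point, the calculation gives the second reaction's step from enthalpy to free energy (harmonic, 1 atm), +0.3 kcal/mol, by its parts: 0.0 from translation, 0.0 from rotation, +0.3 kcal/mol from vibrations. Set side by side, translation and rotation, the motion of whole molecules, move the first reaction's barrier by +16.6 and the second reaction's by 0.0 kcal/mol: in the first reaction the vibrations give back a part of what the lost motion costs. As in 100 of 100 pairs of this kind, the reaction from two molecules has the higher step from enthalpy to free energy. At the saddle point the two partners are one structure: what were free motions of two whole molecules are vibrations of one; that costs entropy, and so free energy at 298.15 K. Back at the two drawings, chains that join and a ring that rearranges, the two barriers, within 1.0 kcal/mol of each other in electronic energy, lie 15.0 kcal/mol apart in free energy (low modes after Grimme, 1 M), the first reaction's the higher.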